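Look at the groups on the reacting atoms in this reaction: `C[C:6]([CH3:10])=[C:3](C)[CH-:7][N+:2]#[C:9]c1ccc(C#N)cc1>>C[C:6](=[CH2:10])/[C:3](C)=[CH:7]\[N:2]=[CH:9]\c1ccc(C#N)cc1`. The step drawn here, read from left to right, is a [1,6] shift of hydrogen from a methyl group, cis to the dipole on the far carbon of the vinyl group, to the nitrile carbon of a C-vinyl nitrile ylide, giving a 2-azatriene.

What sits on C9, the atom that takes up the hydrogen? It carries a benzene ring with a cyano group para to it, and in the reactant it bears no hydrogen. And on C10, the atom that gives the hydrogen up? C10 is a methyl carbon on C6, with H10 as one of its three hydrogens. C6 bears a second methyl group, and C3 bears a third. C7 has one hydrogen and the formal negative charge, and its neighbour N2 has the formal positive charge. How are these atoms linked? You can walk the chain C10, C6, C3, C7, N2, C9: six heavy atoms, from the end that gives up H10 to the end that takes it.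

Now read the right-hand side. Which bonds change? H10-C10 breaks and H10-C9 forms. C10-C6 rises to a double bond, and C10 is now a methylene end with two hydrogens. C6-C3 drops to a single bond. C3-C7 rises to a double bond. What of the triple bond between nitrogen and carbon? On the right it is drawn as a double bond, and C9 carries the former H10 and the aryl ring. The formal charges on C7 and N2 are gone, and the product is drawn neutral.

All barriers rest on electronic energies from B3LYP-D3(BJ)/def2-SVP; no structure was relaxed in a solvent model: each such model acts on the gas-phase geometries as they are; the zero of every barrier is the reactant at its lowest located minimum. For this step the calculation gives a barrier of 11.4 kcal/mol in the gas phase and of 12.9 kcal/mol in a conductor-like polarizable continuum model of acetonitrile; that makes a shift of +1.5 kcal/mol. Among the steps counted for the class, 166 in all, the shift of the barrier has +1.2 kcal/mol as its median and +0.8 kcal/mol to +1.5 kcal/mol as the span of eight in ten; this step belongs to those counted and lies at the upper edge of that span. Where a further step of this class comes in, add 1.2 kcal/mol to its barrier in the gas phase to estimate the one in the conductor-like model of acetonitrile; that estimate has a margin of 0.4 kcal/mol, the farthest that the span runs from its median; the margin is as wide as the shift scatters in the class and says nothing of a model's accuracy. Carried out on this step, the rule gives 11.4 kcal/mol plus 1.2 kcal/mol, that is 12.6 kcal/mol, and the calculation in the conductor-like model of acetonitrile has 12.9 kcal/mol, and that leaves 0.3 kcal/mol, inside the margin; the barrier in the gas phase, left as it is, lies 1.5 kcal/mol from the value computed in the conductor-like model of acetonitrile.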